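The (methoxycarbonyl)methyl member: `COC(=O)C[N+:2]([B-:8](F)(F)[CH2:7][CH:9]=[CH2:5])=[CH2:1]>>COC(=O)C[N:2]([B:8](F)F)[CH2:1][CH2:5][CH:9]=[CH2:7]`

The cyclopropyl member: `F[B-:8](F)([CH2:7][CH:9]=[CH2:5])[N+:2](C1CC1)=[CH2:1]>>F[B:8](F)[N:2](C1CC1)[CH2:1][CH2:5][CH:9]=[CH2:7]`

Read from left to right, both reactions drawn here are of one class: each is a transfer of the allyl group from boron to the imine carbon within the adduct of an allylborane with an imine, over a ring of six, giving an aminoborane.

Same in both: boron B8 carries two fluorines, the allyl chain and a bond to the imine nitrogen N2. N2 has a formal plus charge, B8 a formal minus charge, and C1 is the methylene carbon double-bonded to N2. Along the allyl chain, C7 sits on boron, then comes C9, then the alkene end C5.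

Bond changes, the same for both members: C5-C1 forms and C7-B8 breaks. C9-C7 rises to a double bond, while C5-C9 and N2-C1 each drop to a single bond.

The one group that differs is on N2. The (methoxycarbonyl)methyl member has a methylene bearing a methyl ester there; the cyclopropyl member has a three-membered carbon ring, attached through one ring carbon. N2 is one of the six reacting atoms. It keeps all its neighbours and stands next to C1, the carbon that takes the new bond. The group's own atoms are untouched in the drawing.

Each product is an aminoborane with no formal charges: N2 holds its group, the difluoroboryl boron B8 and a butenyl chain running C1, C5, C9, C7, with the alkene now at the C7 end.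

The barriers are given in electronic energy, in the gas phase; a barrier means, for both members, the height above the reactant at its lowest located minimum; both levels use one set of geometries, optimised at B3LYP-D3(BJ)/def2-SVP; two barriers that lie 1.0 kcal/mol or less apart count as too close to call. Each member's transition state is a boat; the chair paths are not compared here.

At B3LYP-D3(BJ)/def2-SVP the barrier is 10.6 kcal/mol for the (methoxycarbonyl)methyl member and 11.5 kcal/mol for the cyclopropyl member: 0.9 kcal/mol apart, and so too close to call.

The barriers at ωB97M-V/def2-TZVP are 13.7 kcal/mol for the (methoxycarbonyl)methyl member and 15.3 kcal/mol for the cyclopropyl member, a gap of 1.6 kcal/mol with the (methoxycarbonyl)methyl member as the lower.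

The barriers move by +3.1 kcal/mol for the (methoxycarbonyl)methyl member and by +3.8 kcal/mol for the cyclopropyl member between B3LYP-D3(BJ)/def2-SVP and ωB97M-V/def2-TZVP: the gap (the cyclopropyl member's barrier less the (methoxycarbonyl)methyl member's) goes from +0.9 kcal/mol to +1.6 kcal/mol and so moves by 0.7 kcal/mol.

Taking the counted pairs of the class together, 213 pairs of 158 reactions, barriers move by 3.8 kcal/mol in the median, gaps by 0.5 kcal/mol, each taken without its sign; in eight of ten pairs the gap moves by 0.9 kcal/mol at most; the order that is called at B3LYP-D3(BJ)/def2-SVP, in 136 pairs, stands at ωB97M-V/def2-TZVP in 130, is turned round in none and is too close to call in 6; the class's count takes in this pair too.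

As for a further pair of this class, the estimate of the gap at ωB97M-V/def2-TZVP is the gap at B3LYP-D3(BJ)/def2-SVP, to within 0.9 kcal/mol in eight cases of ten; the barriers themselves move at least twice as far: 3.8 kcal/mol in the median against 0.5 kcal/mol; these numbers leave aside how near either level comes to the truth.

This pair's own move of the gap, 0.7 kcal/mol, lies within the 0.9 kcal/mol that covers eight cases of ten; at B3LYP-D3(BJ)/def2-SVP the two are too close to call; at ωB97M-V/def2-TZVP the (methoxycarbonyl)methyl member has the lower barrier.

How often such an estimate holds was counted on some computed cases of the class; for further cases it may hold less often.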